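Exam question: how do the azide `N#CCN=[N+]=[N-]` and the alkyne `C#Cc1cccc(F)c1` join, and what does the calculation find along the way?

With labels on the reacting atoms, the reaction as drawn is `N#CC[N:3]=[N+:9]=[N-:6].Fc1cccc([C:7]#[CH:8])c1>>N#CC[n:3]1[n:9][n:6][c:7](-c2cccc(F)c2)[cH:8]1`.

As drawn, from left to right, this step is a 1,3-dipolar cycloaddition of an azide to an alkyne.

Start at the reactant end of the path, with both molecules as they stand on the left of the arrow. The azide is a chain of three nitrogen atoms, N3, N9 and N6. N3 carries the cyanomethyl group, N9 is the central atom of the chain, and N6 is its free end. The alkyne has a terminal carbon, C8, which carries the hydrogen, and an inner carbon, C7, which carries the fluorophenyl ring. Between these two carbons stands the triple bond C8-C7.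

On the right of the arrow the two molecules have become one. The new ring has five members, three nitrogen atoms and two carbon atoms. Reading the labels across the arrow, two bonds form: N3-C8 and N6-C7. The ring runs N3, N9, N6, C7, C8 and back to N3. The cyanomethyl group stays on N3, the fluorophenyl ring stays on C7, and the hydrogen stays on C8.

Two conventions apply to all that comes now. Unless something else is named, barriers are counted from the complex of the two partners and given in electronic energy, in the gas phase, at B3LYP-D3(BJ)/def2-SVP. In addition, the bond orders are of Wiberg's kind, in the IAO basis.

Where does the transition state lie? The transition state lies at 29% of the stretch of the path in which the bonds change. The atoms to look at there are N3 and C8, and N6 and C7: 29% of the way along the stretch of the path in which the bonds change, the electronic energy at B3LYP-D3(BJ)/def2-SVP in the gas phase lies 19.6 kcal/mol above the complex of the two partners; N3-C8 measures 2.17 Å (bond order 0.28), N6-C7 measures 2.25 Å (0.27). For this climb the calculation gives a 19.6 kcal/mol barrier at B3LYP-D3(BJ)/def2-SVP in the gas phase, in electronic energy, above the complex of the two partners. Beside it stands a 23.5 kcal/mol barrier at ωB97M-V/def2-TZVP//B3LYP-D3(BJ)/def2-SVP in the gas phase, in electronic energy, above the complex of the two partners.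

Do N3-C8 and N6-C7 change one after the other, or together? Along the path N3-C8 and N6-C7 change together.

Turn then once more to N3 and C8, and to N6 and C7: 74% of the way along the stretch of the path in which the bonds change, the electronic energy at B3LYP-D3(BJ)/def2-SVP in the gas phase lies 17.5 kcal/mol below the complex of the two partners; N3-C8 measures 1.67 Å (bond order 0.92), N6-C7 measures 1.72 Å (0.91).

The path goes on beyond the point at 74% of that stretch: the energy there is still 52.3 kcal/mol above the minimum at the product end of the path. In the calculation the step has a reaction energy of -69.8 kcal/mol at B3LYP-D3(BJ)/def2-SVP in the gas phase, in electronic energy, between the minima at the two ends of the path.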